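`COC/[CH:8]=[CH:5]/[CH:2]=[CH2:3].C/[CH:6]=[CH:1]/[N+](=O)[O-]`

Six atoms, C3, C2, C5, C8, C1 and C6, make up the ring in which the bonds change in `COC/[CH:8]=[CH:5]/[CH:2]=[CH2:3].C/[CH:6]=[CH:1]/[N+](=O)[O-]>>COC[C@H:8]1[CH:5]=[CH:2][CH2:3][C@H:6](C)[C@H:1]1[N+](=O)[O-]`. As drawn, from left to right, this step is a Diels-Alder reaction. The chain C8, C5, C2, C3 carries a methoxymethyl group on C8, and the other molecule contributes C1, which bears the nitro group, and C6, which bears a methyl group. Two new bonds close the ring: C3-C6 forms and C8-C1 forms. C2-C5 rises to a double bond, whereas C3-C2, C5-C8 and C6-C1 drop to single bonds. The transition state is endo, with the nitro group as the reference. How high is the barrier of this saddle point? And how far does that figure move with the kind of energy quoted and with the method used?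

For the numbers that follow, unless the sentence names something else, read every energy as electronic energy at ωB97M-V/def2-TZVP on geometries from B3LYP-D3(BJ)/def2-SVP in the gas phase and every barrier as measured from the separated molecules. The calculation gives a barrier that comes to 14.4 kcal/mol above the separated molecules, in electronic energy at ωB97M-V/def2-TZVP//B3LYP-D3(BJ)/def2-SVP in the gas phase. Vibrations enter next, starting with their energy at the bottom of each well. The saddle point then carries a barrier that comes to 16.6 kcal/mol above the separated molecules, in electronic energy with zero-point energy at ωB97M-V/def2-TZVP//B3LYP-D3(BJ)/def2-SVP in the gas phase. The enthalpy of activation is the enthalpy of the transition state minus the enthalpy of the reactants. For this quantity the step shows a barrier that comes to 15.6 kcal/mol above the separated molecules, in enthalpy at ωB97M-V/def2-TZVP//B3LYP-D3(BJ)/def2-SVP in the gas phase. Free energy comes in four versions here, from two treatments of the low modes and two standard states. The starting version is a barrier that comes to 31.0 kcal/mol above the separated molecules, in free energy (harmonic, 1 atm) at ωB97M-V/def2-TZVP//B3LYP-D3(BJ)/def2-SVP in the gas phase. A change in the treatment of the low modes leads to a barrier that comes to 31.4 kcal/mol above the separated molecules, in free energy (low modes after Grimme, 1 atm) at ωB97M-V/def2-TZVP//B3LYP-D3(BJ)/def2-SVP in the gas phase. A change of standard state then leads to a barrier that comes to 29.5 kcal/mol above the separated molecules, in free energy (low modes after Grimme, 1 M) at ωB97M-V/def2-TZVP//B3LYP-D3(BJ)/def2-SVP in the gas phase. The harmonic counterpart is a barrier that comes to 29.1 kcal/mol above the separated molecules, in free energy (harmonic, 1 M) at ωB97M-V/def2-TZVP//B3LYP-D3(BJ)/def2-SVP in the gas phase.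

What happens when the structures stay fixed and only the method of the energy changes? On the geometries optimised at B3LYP-D3(BJ)/def2-SVP, the saddle point's and those of the minima on both sides, the barrier in electronic energy above the separated molecules in the gas phase comes to 6.6 kcal/mol at B3LYP-D3(BJ)/def2-SVP, 13.3 kcal/mol at M06-2X/def2-TZVP, 5.4 kcal/mol at PBE0-D3(BJ)/def2-SVP, 13.6 kcal/mol at ωB97X-D/6-311+G(d,p) and 14.4 kcal/mol at ωB97M-V/def2-TZVP. Each method can then be set beside the one that produced the geometries. The comparison begins with set against B3LYP-D3(BJ)/def2-SVP, M06-2X/def2-TZVP//B3LYP-D3(BJ)/def2-SVP raises the barrier, counted from the separated molecules, by 6.7 kcal/mol; both barriers are in electronic energy in the gas phase. Next, set against B3LYP-D3(BJ)/def2-SVP, PBE0-D3(BJ)/def2-SVP//B3LYP-D3(BJ)/def2-SVP lowers the barrier, counted from the separated molecules, by 1.2 kcal/mol; both barriers are in electronic energy in the gas phase. Finally, set against B3LYP-D3(BJ)/def2-SVP, ωB97X-D/6-311+G(d,p)//B3LYP-D3(BJ)/def2-SVP raises the barrier, counted from the separated molecules, by 7.0 kcal/mol; both barriers are in electronic energy in the gas phase.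

Where does the step lead? The product is a six-membered ring with a double bond between C5 and C2. The step has a reaction energy that comes to -39.2 kcal/mol between the minima at the two ends of the path, in electronic energy at B3LYP-D3(BJ)/def2-SVP in the gas phase. The same step has a reaction energy that comes to -42.8 kcal/mol between the minima at the two ends of the path, in electronic energy at ωB97M-V/def2-TZVP//B3LYP-D3(BJ)/def2-SVP in the gas phase.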